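`C=[CH2:6].ON(O)[C:9](O)=[O:1]`

What stays the same in both reactions? One partner is ethene, `C=[CH2:6]`, and the other is a carbamic acid whose carbonyl carbon is C9 and whose carbonyl oxygen is O1. In both, C9-C6 forms, O1-H6 forms and C6-H6 breaks, while C9-O1 drops to a single bond. The reacting atoms form a ring of four atoms at the transition state. The whole event for one member is `C=[CH2:6].ON(O)[C:9](O)=[O:1]>>C=[CH:6][C:9](O)(N(O)O)[OH:1]`.

What is changed? Only the nitrogen group on C9, an atom that takes up a new bond. In `O=C(O)N(O)O` the nitrogen carries two hydroxy groups; in `NC(=O)O` it carries two hydrogens. What does this do to the barrier? Which of the changing bonds responds at the saddle point, and where does the charge sit?

A convention is needed before any energy is named: energies are given in electronic energy at B3LYP-D3/TZVP in the gas phase, unless something else is named, and a barrier is counted from the separate reactants, each as the data set optimised it on its own. The energies are the RGD1 data set's own, at B3LYP-D3/TZVP; the set assigned each saddle point to its reaction with a trained classifier and reports no path followed from any of them at a DFT level; bond orders and charges are ours, at B3LYP-D3(BJ)/def2-SVP on the data set's geometries. On the barriers, the calculation finds that from the amino member to the dihydroxyamino member the barrier in electronic energy at B3LYP-D3/TZVP in the gas phase (above the separate reactants, each as the data set optimised it on its own) goes up by 2.5 kcal/mol, from 69.6 kcal/mol to 72.1 kcal/mol.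

The group stands on C9. The bond to ask about next is the one that C9 makes to C6: C9-C6 at the transition state of the dihydroxyamino member, 1.77 Å, is shorter than that bond at the transition state of the amino member, 2.28 Å. What of the hydrogen that leaves C6? Here C6-H6 at the transition state of the amino member, 1.60 Å, is longer than that bond at the transition state of the dihydroxyamino member, 1.28 Å. And its bond to the oxygen: O1-H6 at the transition state of the dihydroxyamino member, 1.43 Å, is longer than that bond at the transition state of the amino member, 1.11 Å.

Lengths alone do not say how far a bond has changed, and for that a scheme must be stated: the charges are IAO charges and the bond orders are of Wiberg's kind, in the IAO basis, at B3LYP-D3(BJ)/def2-SVP on the data set's geometries. Within one member, at the transition state of the dihydroxyamino member, O1-H6 is less advanced than C9-C6. Within the other, at the transition state of the amino member, O1-H6 is further along than C9-C6, and at the transition state of the amino member, C6-H6 is further along than C9-C6. As to position, the transition state is central in both members.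

Where does each step come out in energy? By the computed values, the reaction energy in electronic energy at B3LYP-D3/TZVP in the gas phase (between the molecules of the two sides, each as the data set optimised it on its own) for the dihydroxyamino member, 0.7 kcal/mol, is lower than that for the amino member, 6.2 kcal/mol.

Now the charges, atom by atom round the ring. On the substituted carbon, the charge on C9 at the transition state of the dihydroxyamino member, 0.55 e, is more negative than that at the transition state of the amino member, 0.63 e. On the oxygen, the charge on O1 at the transition state of the amino member, -0.57 e, is more positive than that at the transition state of the dihydroxyamino member, -0.68 e. On the hydrogen between the oxygen and the vinyl carbon, the charge on H6 at the transition state of the amino member, 0.32 e, and that at the transition state of the dihydroxyamino member, 0.32 e, are about the same. On the vinyl carbon, the charge on C6 at the transition state of the amino member, -0.48 e, is more negative than that at the transition state of the dihydroxyamino member, -0.33 e. Does the charge on C6 go along with the barrier here?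

In this pair the lower barrier in electronic energy at B3LYP-D3/TZVP in the gas phase goes with the more negative charge on C6 at the transition state. A second calculation, at the more reliable ωB97M-V/def2-TZVP//B3LYP-D3(BJ)/def2-SVP and with each molecule at its lowest located minimum, gives barriers of 77.5 kcal/mol for the amino member and 72.2 kcal/mol for the dihydroxyamino member. By those values the dihydroxyamino member has the lower barrier, the reverse of the order found above.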